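Student: How close can someone get to this transition state from the drawn structures alone?

Tutor: Begin with what the forecaster could see: the structures, the bonds that change, the level and the medium. Every number of the calculation stayed hidden from it. The step as drawn is `COC(=O)[C:4](C)=[N+:2]=[N-:1].c1cc([C:9]#[CH:3])ccn1>>COC(=O)[C@:4]1(C)[N:2]=[N:1][CH:3]=[C:9]1c1ccncc1`.

As drawn, from left to right, this step is a 1,3-dipolar cycloaddition of a diazo compound to an alkyne.

Partner A is `COC(=O)[C:4](C)=[N+:2]=[N-:1]`, which bears N1, N2 and C4, and partner B is `[CH:3]#[C:9]c1ccncc1`, which bears C3 and C9.

Read the drawing atom by atom. C4 carries a methyl group and the ester group, and it is the carbon end of the diazo unit. N1 is the terminal nitrogen, and N2 stands between N1 and C4. C3 is the end carbon of the alkyne, with its hydrogen, and C9 carries the pyridyl ring. In the product, C4 is bonded to C9 and N1 to C3, so a five-membered ring closes through C4, N2, N1, C3 and C9. Two bonds form, C4-C9 and N1-C3. C4-N2 drops to a single bond, and C9-C3 drops to a double bond.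

The forecaster reasoned toward the barrier from these groups. It reasoned that the groups on C4 and the pyridyl ring on C9 would meet on adjacent ring atoms and raise the barrier. It thought the ester group would weaken what the diazo carbon could donate and slow the step. It argued that the pyridyl ring would pull electrons from the alkyne and make C9 somewhat electrophilic, but picking C9 was a mistake, as such a ring makes the far carbon, C3, the electrophilic end. The forecaster assumed that the s-trans ester would give some relief at the forming ring and no attraction to it. The forecaster concluded with one figure for the barrier.

Then it turned to the geometry. The forecaster pictured C4 as the donor carbon of the dipole and, following its mistaken premise about the pyridyl ring, C9 as the activated alkyne carbon. It expected a shorter distance for C4-C9 than for N1-C3 at the transition state. It expected both distances to stay long next to the final bond lengths. It thought the alkyne would bend only moderately. The forecaster concluded that the transition state would be central.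

Now to the calculation, and to the height of the step. The setting, unless another is named: electronic energy, ωB97M-V/def2-TZVP//B3LYP-D3(BJ)/def2-SVP, the gas phase, with a barrier measured from the complex of the two partners. One route into the energy is to take the transition state apart into its two partners. The 20.3 kcal/mol of electronic energy to distort partner A, the 10.9 kcal/mol of electronic energy to distort partner B and the electronic interaction energy of -18.8 kcal/mol between them add up to the barrier of 12.4 kcal/mol in electronic energy above the separated molecules at B3LYP-D3(BJ)/def2-SVP in the gas phase. The calculation puts the step at a barrier of 22.5 kcal/mol at ωB97M-V/def2-TZVP//B3LYP-D3(BJ)/def2-SVP in the gas phase, in electronic energy, above the complex of the two partners. The blind forecast of 23.0 kcal/mol for the barrier in electronic energy above the complex of the two partners at ωB97M-V/def2-TZVP//B3LYP-D3(BJ)/def2-SVP in the gas phase was 0.5 kcal/mol too high, which counts as a hit. The path ends in the product, with a reaction energy of -44.4 kcal/mol at ωB97M-V/def2-TZVP//B3LYP-D3(BJ)/def2-SVP in the gas phase, in electronic energy, between the minima at the two ends of the path.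

Next comes the saddle point itself, which has a single imaginary frequency of 455i cm-1. Along the whole route, the path has a single stage. The optimised saddle point has a C4-C9 distance of 2.35 Å at the transition state, set against a C4-C9 distance of 1.51 Å at the product end of the path. For this bond, the blind forecast of 2.22 Å for C4-C9 at the transition state was 0.13 Å too short, which counts as a hit. The second new bond shows an N1-C3 distance of 2.09 Å, set against an N1-C3 distance of 1.42 Å at the product end of the path. The blind forecast of 2.50 Å for N1-C3 at the transition state was 0.41 Å too long. The guess that C4-C9 would be shorter than N1-C3 at the transition state does not hold.

Distances are one measure, and bond orders and charges are another. The bond orders are of Wiberg's kind, in the IAO basis and the charges are IAO charges, at B3LYP-D3(BJ)/def2-SVP. Between the two molecules, partner A has given up 0.09 e of charge at the transition state, and partner B has taken up 0.09 e of charge at the transition state. Within the partners' own frameworks, the calculation shows a bond order of 1.25 for C4-N2 at the transition state, a bond order of 2.46 for C9-C3 and a bond order of 2.26 for N2-N1. The new bonds show a bond order of 0.25 for C4-C9 and a bond order of 0.37 for N1-C3. C4-C9 has covered 25% of the way to its product bond order, and N1-C3 has covered 32% of the way to its product bond order. On average the two forming bonds stand at 29% of their change in bond order. On the look of this saddle point, the blind forecast that the transition state would be central does not hold: this is an early transition state.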